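Student: If I know the class a reaction belongs to, can I take the class's median barrier as my number for it?

How far can a class's median stand in for one of its members? Let us walk through one case and see what the calculation says.

Begin with the drawings. The reactant is `N/[N:7]=[C:8](/N)C[CH:1]=[C:4]=O`. At one end C1 carries a hydrogen and is double-bonded to C4, and C4 is double-bonded to an oxygen atom. A single methylene carbon links C1 to C8. C8 bears an amino group and is double-bonded to N7, and N7 bears an amino group of its own. The product is `N[N:7]1[C:4](=O)[C@@H:1]2C[C@:8]12N`. Here C8-C1 forms and N7-C4 forms. In the drawing of the product, C1-C4 drops to a single bond, and C8-N7 drops to a single bond as well. C1, the methylene carbon and C8 now make a three-membered ring, fused along C8-C1 to a four-membered ring of N7, C4, C1 and C8.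

Now the class.

What makes these reactions one class: C8-C1 and N7-C4 form, and C1-C4 and C8-N7 change their bond order; one reactant molecule; the RGD1 data set, computed anew at B3LYP-D3(BJ)/def2-SVP. Nothing else is shared by rule. The numbers of the class are counted over the 37 reactions of this class from the RGD1 data set that we have computed anew, each with a path of our own that joins its two ends.

Before we talk of energies, a word on convention: what follows is electronic energy at ωB97M-V/def2-TZVP on geometries from B3LYP-D3(BJ)/def2-SVP in the gas phase wherever nothing else is named, with each barrier counted from the minimum at the reactant end of the path. Over that set the calculations yield a median barrier of the class of 75.4 kcal/mol in electronic energy above the minimum at the reactant end of the path. Toward the upper end of the spread stands a 90th-percentile barrier of the class of 99.3 kcal/mol.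

What does the card say for our molecule, and how did it do? In this case the class card's estimate of 75.4 kcal/mol for the barrier in electronic energy above the minimum at the reactant end of the path at ωB97M-V/def2-TZVP//B3LYP-D3(BJ)/def2-SVP in the gas phase, made without this reaction, came out 40.9 kcal/mol too high. How good is such an estimate when tested across the set itself? That test returns a mean absolute error of 14.7 kcal/mol for the card's own estimate of the barrier in electronic energy (the median of the other members), each member left out in turn, and for 11% of the members the left-out estimate lies within two kcal/mol of the calculated barrier.

Next, the reaction's own energies. The path through its saddle point has a barrier of 34.5 kcal/mol in electronic energy above the minimum at the reactant end of the path at ωB97M-V/def2-TZVP//B3LYP-D3(BJ)/def2-SVP in the gas phase. From end to end the calculation finds a reaction energy of 10.9 kcal/mol in electronic energy between the minima at the two ends of the path at ωB97M-V/def2-TZVP//B3LYP-D3(BJ)/def2-SVP in the gas phase.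

Finally the lengths of the two new bonds, where the same game can be played. The set shows a median C8-C1 length of 1.68 Å at the transition states of the class and a median N7-C4 length of 2.06 Å. For the carbon-carbon contact, the class card's estimate of 1.66 Å for C8-C1 at the transition state, made without this reaction, came out 0.54 Å too short. For the nitrogen-carbon contact, the class card's estimate of 2.07 Å for N7-C4 at the transition state, made without this reaction, came out 0.29 Å too long. The optimised saddle point of this reaction itself has 2.20 Å for C8-C1 and 1.78 Å for N7-C4 at the transition state.

Which of the two new bonds has come further there? To speak of that we need a yardstick: the bond orders are of Wiberg's kind, in the IAO basis, at B3LYP-D3(BJ)/def2-SVP. By that yardstick, at the transition state, C8-C1 is less advanced than N7-C4. And where along the path does the saddle point lie? According to the computed path, this is an early transition state.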